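Take the two drawings and read them with me. The alkene is the same in both reactions, `C/[CH:4]=[CH:2]/C=O`: C4 carries the methyl group and C2 carries the formyl group. The nitrile oxide is `[O-:5][N+:1]#[C:9]c1ccc(F)cc1` in one reaction and `[O-:5][N+:1]#[C:9]C(F)(F)F` in the other. What differs? Only the group on C9, which is 4-fluorophenyl in the first member and trifluoromethyl in the second. And where does that group sit? Directly on a reacting atom: C9 forms a new bond to C4, and O5 forms a new bond to C2. The product ring holds C9, N1, O5, C2 and C4, five atoms in all. You can see that the methyl group and the varied group end up on neighbouring ring atoms.

What would you forecast from these structures alone? The forecaster reasoned that the aryl ring would conjugate with the dipole. It expected bending the dipole to cost part of that conjugation. The forecaster pictured the ring keeping both frontier orbitals at moderate energies, so neither orbital interaction with the alkene should be especially strong. The trifluoromethyl group was thought to offer no conjugation at all. The forecaster expected it to pull the empty orbital of the dipole down sharply, and that should open an interaction with C4. Such a dipole should also bend easily. The height of the barrier was expected to depend mostly on that bending and on the orbital overlap. The forecaster concluded that the trifluoromethyl member would have the lower barrier, and it guessed a size for the gap.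

Barriers are counted from the separated molecules; unless something else is named they are given in electronic energy, in the gas phase, at ωB97M-V/def2-TZVP//B3LYP-D3(BJ)/def2-SVP. On the direction: the blind forecast that the trifluoromethyl member would have the lower barrier holds: the barrier in electronic energy above the separated molecules at ωB97M-V/def2-TZVP//B3LYP-D3(BJ)/def2-SVP in the gas phase for the trifluoromethyl member, 11.7 kcal/mol, is lower than that for the 4-fluorophenyl member, 13.5 kcal/mol. The blind forecast of 3.0 kcal/mol for the gap by which the trifluoromethyl member would lie below the other, both barriers taken in electronic energy above the separated molecules at ωB97M-V/def2-TZVP//B3LYP-D3(BJ)/def2-SVP in the gas phase, came out 1.2 kcal/mol too large, which counts as a hit. The effect of the swap on C9, then: the barrier in electronic energy above the separated molecules at ωB97M-V/def2-TZVP//B3LYP-D3(BJ)/def2-SVP in the gas phase of the trifluoromethyl member lies 1.8 kcal/mol below that of the 4-fluorophenyl member.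

What do the two transition states look like? Charges are IAO charges and bond orders are Wiberg bond orders in the IAO basis, at B3LYP-D3(BJ)/def2-SVP. Start with the atom that carries the change. The charge on C9 at the transition state of the 4-fluorophenyl member, 0.04 e, is more positive than that at the transition state of the trifluoromethyl member, -0.04 e. Now cross to the other end of the dipole, where O5 meets C2. There, the charge on O5 at the transition state of the trifluoromethyl member, -0.26 e, is more positive than that at the transition state of the 4-fluorophenyl member, -0.29 e. And the alkene carbons, and the progress of the two forming bonds? The two members are about the same in the mean share of their change in bond order that the two forming bonds have made, the charge on C4, the charge on C2 and the synchronicity, all at the transition state. Where on the path do these saddle points stand? The transition state is early in both members.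

Where does each step end, once the ring has closed? The reaction energy in electronic energy between the separate, relaxed molecules of the two sides at ωB97M-V/def2-TZVP//B3LYP-D3(BJ)/def2-SVP in the gas phase for the trifluoromethyl member, -50.7 kcal/mol, is lower than that for the 4-fluorophenyl member, -45.3 kcal/mol.

Does the effect hang on the level? Put this beside the gap you have just seen: the barrier in electronic energy above the separated molecules at B3LYP-D3(BJ)/def2-SVP in the gas phase for the 4-fluorophenyl member, 8.1 kcal/mol, is higher than that for the trifluoromethyl member, 6.1 kcal/mol.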